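Made and broken in `C[C:3](/N=C\[CH:9]([C:6]#N)[NH2:7])=[O:1]>>[H]/[N:7]=[CH:9]/C=N\[C:3](C)([OH:1])[C:6]#N`: C3-C6 and O1-H7 form, C9-C6 and N7-H7 break. In this step a carbon-carbon bond forms, a hydrogen-oxygen bond forms, a carbon-carbon bond breaks, a hydrogen-nitrogen bond breaks, a carbon-nitrogen single bond becomes a double bond and a carbon-oxygen double bond becomes a single bond; the steps of its class, steps that start from one molecule, taken from a public data set and computed anew, all share this pattern of bonds between the same elements. Membership goes by the changing bonds and by which of them share an atom, not by what else the molecule bears; the largest member has 10 non-hydrogen atoms.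

The reactant is one open chain. At its acetyl end stands C3, the carbonyl carbon, which bears a methyl group, O1 by a double bond and an imine nitrogen. That nitrogen is double-bonded to a methine carbon, and the methine carbon is joined to C9, so C3 and C9 lie three bonds apart along the chain. C9 is a saturated carbon and bears one hydrogen, the cyano group through C6, and the amino nitrogen N7. N7 carries two hydrogens, H7 among them. At the saddle point the reacting atoms form a ring of six atoms: C3, O1, H7, N7, C9 and C6. In the product C9-N7 rises to a double bond and C3-O1 drops to a single bond. C3 is now a saturated carbon bearing the methyl group, the hydroxyl group, the cyano group and the imine nitrogen, while C9 and N7 each bear one hydrogen, which gives a second imine unit in the chain.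

On geometries from B3LYP-D3(BJ)/def2-SVP throughout: electronic energies in the gas phase, with barriers from the minimum at the reactant end of the path. The barrier of this step: 56.1 kcal/mol at M06-2X/def2-TZVP; 55.2 kcal/mol at ωB97M-V/def2-TZVP; the move, -0.9 kcal/mol. For that change the class's median is +0.2 kcal/mol over 60 steps computed alike; eight of ten lie between -0.9 kcal/mol and +2.9 kcal/mol; this step lies at the lower edge of that span. The class's median move is small, +0.2 kcal/mol, so it is the allowance that counts; for a next step of this class computed alike, add the class's median to its barrier at M06-2X/def2-TZVP and allow 2.7 kcal/mol either way for the barrier at ωB97M-V/def2-TZVP: the sum lay that near in eight of ten or more of the steps counted. With nothing added this step's barriers at M06-2X/def2-TZVP and at ωB97M-V/def2-TZVP lie 0.9 kcal/mol apart; the sum with the median, 56.3 kcal/mol, is 1.1 kcal/mol off, within the allowance; here the barrier at M06-2X/def2-TZVP taken as it is lies nearer than the sum. This step belongs to the 60 steps counted.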